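`Fc1cc(F)cc(-c2c[c:1]([O:10][CH2:11][CH:8]=[CH2:7])[cH:9][cH:5][cH:4]2)c1`

How does the allyl group get from the oxygen onto the ring in this reaction, and what does the climb cost?

Let's begin with the bonds that have to be made and broken. C9-C7 has to form and O10-C11 has to break; those are the only two bonds that appear or vanish. The reaction, with its atoms labelled, is `Fc1cc(F)cc(-c2c[c:1]([O:10][CH2:11][CH:8]=[CH2:7])[cH:9][cH:5][cH:4]2)c1>>Fc1cc(F)cc(C2=C[C:1](=[O:10])[C@H:9]([CH2:7][CH:8]=[CH2:11])[CH:5]=[CH:4]2)c1`.

Take the reactant `[CH2:7]=[CH:8][CH2:11][O:10][c:1]1[cH:9][cH:5][cH:4]c(-c2cc(F)cc(F)c2)c1` slowly. O10 sits on the ring carbon C1 and carries the three-carbon chain C11, C8, C7, with its double bond between C8 and C7. C9 is the ring carbon next to C1, and it bears a hydrogen. The difluorophenyl group stands on an unlabelled ring carbon.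

Now read the product `[CH2:11]=[CH:8][CH2:7][C@@H:9]1[CH:5]=[CH:4]C(c2cc(F)cc(F)c2)=C[C:1]1=[O:10]`. The chain hangs from C9 through the end carbon C7, and C11, once bound to O10, has become the free methylene end. Along the chain, C11-C8 rises to a double bond and C8-C7 drops to a single bond. C1-O10 rises to a double bond, the carbonyl group of the product. In the ring, C9-C1 and C9-C5 drop to single bonds and C5-C4 rises to a double bond. C9 keeps its hydrogen and now holds the chain as well.

At the transition state, six of the labelled atoms, C1, O10, C11, C8, C7 and C9, form a ring, a chair, and C9-C5 and C5-C4 lie outside it.

That leaves four open questions. How high is the transition state? Where on the path does it lie? Do C9-C7 and O10-C11 change together or one after the other? And does the path pass through an intermediate?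

Two conventions come with the numbers. What follows is electronic energy at B3LYP-D3(BJ)/def2-SVP in the gas phase wherever nothing else is named, with each barrier counted from the minimum at the reactant end of the path. Likewise, the charges are IAO charges and the bond orders are of Wiberg's kind, in the IAO basis.

Keep your eye on two places in the molecule: the gap between C9 and C7, and the link between O10 and C11. In the calculation, at 2% of the stretch of the path in which the bonds change the electronic energy at B3LYP-D3(BJ)/def2-SVP in the gas phase is 12.8 kcal/mol above the minimum at the reactant end of the path, with C9-C7 at 2.62 Å (bond order 0.04), O10-C11 at 1.49 Å (0.88).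

Now move on along the path to the summit and read the same two places. There, at 54% of that stretch the energy is 34.4 kcal/mol, with C9-C7 at 2.19 Å (bond order 0.38), O10-C11 at 2.12 Å (0.29).

That summit gives the height you asked about. The step has a barrier in electronic energy above the minimum at the reactant end of the path at B3LYP-D3(BJ)/def2-SVP in the gas phase that comes to 34.4 kcal/mol. Beside it stands a barrier in electronic energy above the minimum at the reactant end of the path at ωB97M-V/def2-TZVP//B3LYP-D3(BJ)/def2-SVP in the gas phase that comes to 40.1 kcal/mol.

As for where the transition state lies, judged by how far the bond changes have come, the transition state is central.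

Now the two bonds you have been watching. Along the path C9-C7 lags behind O10-C11. To put a place on each, O10-C11 reaches half of its change at 40% of the stretch of the path in which the bonds change, and C9-C7 reaches half of its change at 61% of that stretch.

Finally, the intermediate: the path runs in one stage.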